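What do you see at the reacting atoms of `C[C:2]#[N+:7][O-:9].C[C:8](C(F)(F)F)=[O:3]>>C[C:2]1=[N:7][O:9][C@@:8](C)(C(F)(F)F)[O:3]1`? On the left, C2 carries a methyl group and a triple bond to N7, and N7 is joined to O9, with a formal positive charge on N7 and a formal negative charge on O9. In the second molecule, C8 carries a methyl group, a trifluoromethyl group and a double bond to O3. The step drawn here, read from left to right, is a 1,3-dipolar cycloaddition of a nitrile oxide to a carbonyl group. Which bonds must you draw new? Two bonds form: C2-O3 joins the carbon end of the nitrile oxide to the carbonyl oxygen, and O9-C8 joins the oxygen end of the nitrile oxide to the carbonyl carbon. O3-C8 drops to a single bond. C2-N7, a triple bond on the left, is a double bond on the right. And the product? It is a ring of five atoms, C2, N7, O9, C8 and O3 in that order, with no formal charges. C8 bears four different groups, and the drawing gives it a defined configuration. Every structure stays as optimised in the gas phase; a solvent model changes the energy alone; the level is B3LYP-D3(BJ)/def2-SVP throughout, and the kind of energy is electronic; as its zero a barrier has the separated molecules. This step's barrier stands at 5.3 kcal/mol in the gas phase and at 6.7 kcal/mol in a conductor-like polarizable continuum model of toluene; that makes a shift of +1.4 kcal/mol. Looking at all 72 counted steps of this class, the shifts centre on a median of +1.5 kcal/mol, with eight of ten inside +1.2 kcal/mol to +1.9 kcal/mol; this step belongs to those counted and lies within that span. As for a further step of this class, the barrier in the conductor-like model of toluene is estimated as the one in the gas phase plus 1.5 kcal/mol; the margin on that is 0.4 kcal/mol, the farthest that the span runs from its median; that margin is on the change of medium alone. Worked through for this step, 5.3 kcal/mol plus 1.5 kcal/mol equals 6.8 kcal/mol, and the calculation in the conductor-like model of toluene has 6.7 kcal/mol; the two lie 0.1 kcal/mol apart, inside the margin; the barrier in the gas phase, left as it is, lies 1.4 kcal/mol from the value computed in the conductor-like model of toluene.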